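`Clc1ccc([C:4]#[N+:8][S-:3])cc1.c1csc([CH:9]=[CH2:2])n1`

A para-chlorophenyl group sits on C4 of the nitrile sulfide, and a thiazole ring sits on C9 of the alkene, attached through the ring carbon that lies between its sulfur and its nitrogen: `Clc1ccc([C:4]#[N+:8][S-:3])cc1.c1csc([CH:9]=[CH2:2])n1>>Clc1ccc([C:4]2=[N:8][S:3][C@H:9](c3nccs3)[CH2:2]2)cc1`. The step drawn here, read from left to right, is a 1,3-dipolar cycloaddition of a nitrile sulfide to an alkene. In the nitrile sulfide, C4 is triply bonded to N8, which carries a formal positive charge. S3 is singly bonded to N8 and carries a formal negative charge. C4 bears the aryl ring as its one substituent, and S3 bears nothing beyond N8. In the alkene, C9 carries one hydrogen and the thiazole ring, while C2, the methylene end, carries two hydrogens and no other group. The three-atom unit C4, N8, S3 meets the two alkene carbons at its two ends. C4-C2 forms, joining the aryl-bearing carbon to the methylene end. S3-C9 forms, joining the sulfur to the carbon that bears the thiazole ring. C4-N8 drops to a double bond, and C2-C9 drops to a single bond. The new ring of the product has five members: C4, N8, S3, C9 and C2. In it, C4 keeps the para-chlorophenyl group, C2 is a ring methylene, and C9 bears one hydrogen, the thiazole ring and the new bond to sulfur, with its configuration drawn as one defined stereocentre. The product is drawn as a neutral structure with no formal charges. Gas phase, electronic energies, barriers from the separated molecules; the geometries come from B3LYP-D3(BJ)/def2-SVP. At M06-2X/def2-TZVP this step's barrier is 8.9 kcal/mol, at ωB97M-V/def2-TZVP 7.4 kcal/mol: a move by -1.5 kcal/mol. Among the 453 steps of its class computed alike the median move is -1.4 kcal/mol; between -2.0 kcal/mol and -0.9 kcal/mol lie eight of ten: this step lies inside that span. Add the class's median to a barrier at M06-2X/def2-TZVP: in eight of ten or more of these steps the sum lay within 0.6 kcal/mol of the barrier at ωB97M-V/def2-TZVP; on a next step of the class allow for as much. For this step too the sum came within the allowance: 7.5 kcal/mol, 0.1 kcal/mol from its barrier at ωB97M-V/def2-TZVP.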